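`O=[C:5]=[C:2](C(F)(F)F)C(F)(F)F.[CH:6]#[CH:8]`

Notes to self: one saddle point, several barriers. Two trifluoromethyl groups sit on C2. C2 is double-bonded to C5, and C5 carries the oxygen. On the other partner, C6 and C8 each bear one hydrogen, and a triple bond joins them. The reaction as drawn:

`O=[C:5]=[C:2](C(F)(F)F)C(F)(F)F.[CH:6]#[CH:8]>>O=[C:5]1[C:2](C(F)(F)F)(C(F)(F)F)[CH:8]=[CH:6]1`

The step drawn here, read from left to right, is a [2+2] cycloaddition of a ketene with an alkyne to a cyclobutenone. Two bonds form, C2-C8 and C5-C6. C2-C5 drops to a single bond. C6-C8 is drawn triple on the left and double on the right. The product is drawn with a four-membered ring.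

How high is the climb to the saddle point, and which number deserves the name "barrier"? What happens to that number with each kind of energy? And what happens when the zero moves?

One convention for all that comes now: the level is ωB97M-V/def2-TZVP//B3LYP-D3(BJ)/def2-SVP in the gas phase and the energies are given in electronic energy, unless something else is named; a barrier is counted from the separated molecules. The saddle point comes with a barrier of 32.5 kcal/mol in electronic energy above the separated molecules at ωB97M-V/def2-TZVP//B3LYP-D3(BJ)/def2-SVP in the gas phase.

Now the kinds of energy, one term at a time. Zero-point energy is the next term, and the calculation has a barrier of 33.0 kcal/mol in electronic energy with zero-point energy above the separated molecules at ωB97M-V/def2-TZVP//B3LYP-D3(BJ)/def2-SVP in the gas phase. Enthalpy comes with a barrier of 31.9 kcal/mol in enthalpy above the separated molecules at ωB97M-V/def2-TZVP//B3LYP-D3(BJ)/def2-SVP in the gas phase. Then free energy, where the saddle point stands at a barrier of 44.4 kcal/mol in free energy (harmonic, 1 atm) above the separated molecules at ωB97M-V/def2-TZVP//B3LYP-D3(BJ)/def2-SVP in the gas phase. The treatment of low modes is the next choice, and it comes to a barrier of 43.8 kcal/mol in free energy (low modes after Grimme, 1 atm) above the separated molecules at ωB97M-V/def2-TZVP//B3LYP-D3(BJ)/def2-SVP in the gas phase.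

The standard state of a free energy for dissolved species is the reference concentration of each species, taken as a fixed molarity. Switching to that reference gives a barrier of 42.5 kcal/mol in free energy (harmonic, 1 M) above the separated molecules at ωB97M-V/def2-TZVP//B3LYP-D3(BJ)/def2-SVP in the gas phase. The low-mode treatment on that reference comes to a barrier of 41.9 kcal/mol in free energy (low modes after Grimme, 1 M) above the separated molecules at ωB97M-V/def2-TZVP//B3LYP-D3(BJ)/def2-SVP in the gas phase.

Where does the count start? Two partners offer two zeros, the separated molecules and the complex they form. From the complex, the calculation finds a barrier of 35.9 kcal/mol in electronic energy above the complex of the two partners at ωB97M-V/def2-TZVP//B3LYP-D3(BJ)/def2-SVP in the gas phase. The same saddle point also carries a barrier of 40.6 kcal/mol in free energy (harmonic, 1 atm) above the complex of the two partners at ωB97M-V/def2-TZVP//B3LYP-D3(BJ)/def2-SVP in the gas phase.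

How far apart do the two zeros lie? Counted from the complex of the two partners the barrier in electronic energy at B3LYP-D3(BJ)/def2-SVP in the gas phase is 4.9 kcal/mol higher than counted from the separated molecules. One caution: in a basis of this size each partner borrows the other's basis functions once the two are close, which lowers the complex and the transition state by a few kcal/mol against the separated molecules (basis-set superposition).

Where does the step lead? The path shows a reaction energy in electronic energy between the minima at the two ends of the path at B3LYP-D3(BJ)/def2-SVP in the gas phase that comes to -40.4 kcal/mol. The step has a reaction energy in electronic energy between the minima at the two ends of the path at ωB97M-V/def2-TZVP//B3LYP-D3(BJ)/def2-SVP in the gas phase that comes to -38.4 kcal/mol.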